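You asked: how high is the barrier when these two molecules join, and how much does that number depend on the level of theory?

Start with the structures, because they tell us where to look: `CCOC(=O)[C:2]#[N+:4][S-:5].COC(=O)[C:1]#[N:9]>>CCOC(=O)[c:2]1[n:4][s:5][c:1](C(=O)OC)[n:9]1`. On the left, C2 carries the ethyl ester group and is triple-bonded to N4. N4 bears a formal positive charge, and the sulfur bonded to it, S5, bears a formal negative charge. In the second molecule, C1 carries the methyl ester group and is triple-bonded to N9. Each reacting carbon therefore has an ester group directly attached. Reading across the arrow, two new bonds form, C2-N9 and S5-C1. The product holds a five-membered ring, and both formal charges have gone.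

The step drawn here, read from left to right, is a 1,3-dipolar cycloaddition of a nitrile sulfide to a cyano group.

The saddle point and the minima on both sides were optimised at B3LYP-D3(BJ)/def2-SVP, and every other level is a single point on those same structures. That leaves two questions. How high does the saddle point stand? And what do the other levels give for it?

Unless the sentence names something else, read every energy as electronic energy at B3LYP-D3(BJ)/def2-SVP in the gas phase and every barrier as measured from the separated molecules. Take the geometry's own level first, where the calculation finds a barrier that comes to 1.9 kcal/mol above the separated molecules, in electronic energy at B3LYP-D3(BJ)/def2-SVP in the gas phase. The two partners also form a complex, which offers a second starting point, and from there the path has a barrier that comes to 9.9 kcal/mol above the complex of the two partners, in electronic energy at B3LYP-D3(BJ)/def2-SVP in the gas phase. Put the two side by side: counted from the complex of the two partners the barrier in electronic energy at B3LYP-D3(BJ)/def2-SVP in the gas phase is 8.0 kcal/mol higher than counted from the separated molecules. The depth of the complex is no sharp number here: in a double-zeta basis close partners borrow each other's basis functions, and that lowers both the complex and the transition state by a few kcal/mol against the separated molecules.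

Now for your second question, taking the two single-point levels in turn. The first of them yields a barrier that comes to 5.9 kcal/mol above the separated molecules, in electronic energy at M06-2X/6-31G(d)//B3LYP-D3(BJ)/def2-SVP in the gas phase. The second yields a barrier that comes to 7.7 kcal/mol above the separated molecules, in electronic energy at ωB97X-D/6-311+G(d,p)//B3LYP-D3(BJ)/def2-SVP in the gas phase.

What about the whole step, from the two separated reactants to the finished ring? The geometry's own level gives a -57.8 kcal/mol reaction energy between the separate, relaxed molecules of the two sides, in electronic energy at B3LYP-D3(BJ)/def2-SVP in the gas phase. The next single point gives a -62.7 kcal/mol reaction energy between the separate, relaxed molecules of the two sides, in electronic energy at M06-2X/6-31G(d)//B3LYP-D3(BJ)/def2-SVP in the gas phase. The last one gives a -60.9 kcal/mol reaction energy between the separate, relaxed molecules of the two sides, in electronic energy at ωB97X-D/6-311+G(d,p)//B3LYP-D3(BJ)/def2-SVP in the gas phase.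

Return now to the saddle point and set each barrier against the geometry's own level, in the same order. For the first pair, from B3LYP-D3(BJ)/def2-SVP to M06-2X/6-31G(d)//B3LYP-D3(BJ)/def2-SVP the barrier, counted from the separated molecules, rises by 4.0 kcal/mol; both barriers are in electronic energy in the gas phase. For the second pair, from B3LYP-D3(BJ)/def2-SVP to ωB97X-D/6-311+G(d,p)//B3LYP-D3(BJ)/def2-SVP the barrier, counted from the separated molecules, rises by 5.8 kcal/mol; both barriers are in electronic energy in the gas phase.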